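Which bonds have to be made and which broken, and between which of the labelled atoms? You read that off the reaction as drawn: `CC[N-:7]/[N+:9](C)=[N:2]/C.CS[C:8]#[CH:6]>>CC[N:7]1[N:9](C)[N:2](C)[CH:6]=[C:8]1SC`. As drawn, from left to right, this step is a 1,3-dipolar cycloaddition of an azimine to an alkyne.

Take the new bonds to begin with. You need two of them: N2-C6 forms, and N7-C8 forms. Which bonds are gone, then? No pair of bonded atoms comes apart in the drawing. N2-N9, a double bond on the left, drops to a single bond, and C6-C8, a triple bond on the left, is a double bond on the right.

What are the molecules? Two stand on the left. The azimine is a chain of three nitrogens, N7, N9 and N2, with a formal minus charge on N7 and a formal plus charge on N9. An ethyl group stands on N7, and N9 and N2 carry a methyl group each. The alkyne is a terminal one: C6 carries hydrogen, and C8 carries a methylthio group. And on the right? One neutral molecule, a ring of five atoms, three nitrogens and two carbons. Where are the two formal charges now? The product as drawn has none on N7 and none on N9.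

A reaction energy here is the product side's energy less the reactant side's, taken between the separate, relaxed molecules of the two sides; in this class two molecules become one; geometries, harmonic frequencies and energies are all computed at B3LYP-D3(BJ)/def2-SVP in the gas phase. This step has an electronic reaction energy of -57.5 kcal/mol; with zero-point energy it stands at -53.4 kcal/mol: a correction of +4.1 kcal/mol. Every vibration keeps some energy even at absolute zero, its zero-point energy; two molecules end as one, so free motion has turned into further vibrations, and the product side holds more zero-point energy. Leaving the class aside and counting all 22,029 computed steps in which two molecules become one, none larger than 28 non-hydrogen atoms, the corrections centre on a median of +4.5 kcal/mol, with four in five between +3.4 kcal/mol and +5.6 kcal/mol; where no class is known, add 4.5 kcal/mol to the electronic reaction energy and keep a margin of 1.1 kcal/mol. That margin comes from the classes counted, most of them cycloadditions, and holds less often outside them. +4.1 kcal/mol is the median correction of 413 counted steps of this one class; four in five of them lie from +3.6 kcal/mol to +4.5 kcal/mol; this step lies inside that range. For a further step of the class: add 4.1 kcal/mol to its electronic reaction energy to obtain the one with zero-point energy; margin 0.5 kcal/mol, that range's farthest reach from its median; the two margins come from how far the corrections scatter; the error of the level itself is in neither. Worked on this step, the rule by the count of molecules gives -53.0 kcal/mol; computed: -53.4 kcal/mol; 0.4 kcal/mol apart, inside the count's margin of 1.1 kcal/mol. The class's rule on this step: -57.5 kcal/mol plus 4.1 kcal/mol gives -53.4 kcal/mol, which is the computed value to the tenth; on this step the class's rule is the closer of the two.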